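How do I read this step from its structures, atom by atom?

Start with the drawing itself: `FC(F)(F)c1cccc([C:6]([CH:10]=[C:8]=[O:7])=[O:3])c1.FC(F)(F)[CH:5]=[O:1]>>FC(F)(F)c1cccc([C:6]2=[CH:10][C:8](=[O:7])[O:1][C@@H:5](C(F)(F)F)[O:3]2)c1`. The step drawn here, read from left to right, is a [4+2] cycloaddition of an alpha-oxoketene with a carbonyl compound to a 1,3-dioxin-4-one.

Look at the left side, where two molecules stand. In the ketene, `[O:7]=[C:8]=[CH:10][C:6](=[O:3])c1cccc(C(F)(F)F)c1`, the ketone carbon C6 carries a phenyl ring with a trifluoromethyl group meta to C6, and its oxygen is O3. C6 is joined through C10, which bears one hydrogen, to the ketene carbon C8. The aldehyde, `[O:1]=[CH:5]C(F)(F)F`, is trifluoroacetaldehyde: its carbonyl carbon C5 bears one hydrogen and a trifluoromethyl group, and its oxygen is O1. On the ketene, the atoms that take up new bonds are O3 and C8, the two ends of the chain O3, C6, C10, C8.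

The right side holds one molecule, `[O:7]=[C:8]1[CH:10]=[C:6](c2cccc(C(F)(F)F)c2)[O:3][C@H:5](C(F)(F)F)[O:1]1`, with a six-membered ring. Two bonds are new there: O3-C5 forms, and C8-O1 forms. No atom leaves either molecule, so nothing is cut apart. O3-C6 drops to a single bond, C5-O1 drops to a single bond, and C10-C8 drops to a single bond. C6-C10 rises to a double bond. That double bond carries the phenyl ring at C6 and the hydrogen at C10. C5 is now a stereocentre, drawn with one configuration, and both its oxygens, O1 and O3, are ring atoms.

The level is B3LYP-D3(BJ)/def2-SVP in the gas phase, for geometries and harmonic frequencies too; both reaction energies are differences between the separate, relaxed molecules of the two sides, product side less reactant side; in this class two molecules become one; free energies are for ideal gases at 298.15 K, each species at 1 atm. This step's reaction energy: -35.7 kcal/mol in electronic energy, -15.8 kcal/mol in free energy; the correction is +19.9 kcal/mol. By itself the entropy term is +16.2 kcal/mol: of two molecules' translation and rotation only one molecule's is left in the product; the rest of the correction, +3.7 kcal/mol, is zero-point energy and thermal enthalpy. Over 22,021 computed steps of every class in which two molecules become one (up to 28 non-hydrogen atoms), the median of the corrections is +18.1 kcal/mol and four in five fall between +16.1 kcal/mol and +19.7 kcal/mol; for a similar step of a class not counted here: add 18.1 kcal/mol to its electronic reaction energy; margin 2.0 kcal/mol. That count is mostly of cycloadditions, though, and a whole class of any kind can lie outside its margin, often at about 15 kcal/mol. In this one class 473 steps are counted: median correction +19.7 kcal/mol, four fifths of them between +18.8 kcal/mol and +20.5 kcal/mol; this step's own correction lies inside that range. With the class known, add 19.7 kcal/mol to a further step's electronic reaction energy to get the one in free energy, with a margin of 0.9 kcal/mol, that range's farthest reach from its median; the two margins come from how far the corrections scatter; the error of the level itself is in neither. On this step the coarser rule gives -17.6 kcal/mol against -15.8 kcal/mol computed: 1.8 kcal/mol apart, inside the coarser rule's margin of 2.0 kcal/mol. Worked with the class's median, -35.7 kcal/mol plus 19.7 kcal/mol comes to -16.0 kcal/mol, 0.2 kcal/mol from the computed -15.8 kcal/mol, inside the class's margin of 0.9 kcal/mol; on this step the class's rule is the closer of the two.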